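`CCS/[CH:4]=[CH:6]/[CH:5]=[CH2:9].FC(F)[CH:8]=[O:7]`

Exam question: what does "the barrier" of this step mean, given that one saddle point can be quoted as several correct numbers?

The ring in which the bonds change has six atoms, C4, C6, C5, C9, O7 and C8, and the step is drawn as `CCS/[CH:4]=[CH:6]/[CH:5]=[CH2:9].FC(F)[CH:8]=[O:7]>>CCS[C@@H:4]1[CH:6]=[CH:5][CH2:9][O:7][C@H:8]1C(F)F`. The step drawn here, read from left to right, is a hetero-Diels-Alder reaction of a diene with a heterodienophile. The ethylthio group stands on C4 of the open chain, and the difluoromethyl group stands on the aldehyde carbon C8. Two bonds form: C4-C8 and C9-O7. C8-O7 drops to a single bond, C4-C6 and C5-C9 each drop to a single bond, and C6-C5 rises to a double bond. The transition state treated here is the exo one, with the difluoromethyl group as the reference group.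

Three questions are open. How high is the saddle point? From where is its height counted? What happens to the number when the level of theory changes?

For the answer, unless the sentence names something else, read every energy as electronic energy at ωB97M-V/def2-TZVP on geometries from B3LYP-D3(BJ)/def2-SVP in the gas phase and every barrier as measured from the separated molecules. On that footing the step has a barrier of 22.9 kcal/mol in electronic energy above the separated molecules at ωB97M-V/def2-TZVP//B3LYP-D3(BJ)/def2-SVP in the gas phase.

Two partners offer two starting points: the separated molecules and the complex that they form. Counted from the complex, the same saddle point has a barrier of 24.5 kcal/mol in electronic energy above the complex of the two partners at ωB97M-V/def2-TZVP//B3LYP-D3(BJ)/def2-SVP in the gas phase. How far apart do the two zeros lie at the level of the geometries? Counted from the complex of the two partners the barrier in electronic energy at B3LYP-D3(BJ)/def2-SVP in the gas phase is 5.3 kcal/mol higher than counted from the separated molecules. Keep basis-set superposition in mind: with a double-zeta basis, partners that sit close use each other's basis functions, so the complex and the saddle point both come out a few kcal/mol too low relative to the separated molecules.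

Now the geometries stay fixed and the energy method changes. What does each method give? One set of structures, the saddle point and the minima on both sides as optimised at B3LYP-D3(BJ)/def2-SVP, gives a barrier in electronic energy above the separated molecules in the gas phase of 14.6 kcal/mol at B3LYP-D3(BJ)/def2-SVP, 16.3 kcal/mol at M06-2X/6-31G(d), 25.5 kcal/mol at ωB97X-D/def2-TZVP and 22.9 kcal/mol at ωB97M-V/def2-TZVP. Each shift can also be read against the level of the geometries. Set against B3LYP-D3(BJ)/def2-SVP, M06-2X/6-31G(d)//B3LYP-D3(BJ)/def2-SVP raises the barrier, counted from the separated molecules, by 1.7 kcal/mol; both barriers are in electronic energy in the gas phase. For the second method of this pair, set against B3LYP-D3(BJ)/def2-SVP, ωB97X-D/def2-TZVP//B3LYP-D3(BJ)/def2-SVP raises the barrier, counted from the separated molecules, by 10.9 kcal/mol; both barriers are in electronic energy in the gas phase.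

Where does the step lead? The path ends at the drawn ring, with C6-C5 as its double bond.

The step has a reaction energy of -24.4 kcal/mol in electronic energy between the minima at the two ends of the path at B3LYP-D3(BJ)/def2-SVP in the gas phase.

The path shows a reaction energy of -28.0 kcal/mol in electronic energy between the minima at the two ends of the path at ωB97M-V/def2-TZVP//B3LYP-D3(BJ)/def2-SVP in the gas phase.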